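Which bonds change in the step `O=[C:1]=[CH:5]Br.C1[CH:6]=[CH:3]1>>O=[C:1]1[C@H:5](Br)[C@H:3]2C[C@@H:6]12`, and how large is its reaction energy? A bromine sits on C5, the carbon double-bonded to the carbonyl carbon C1 of the ketene `O=[C:1]=[CH:5]Br`. The reacting atoms of the other molecule, the cyclopropene `[CH:3]1=[CH:6]C1`, are its two alkene carbons C3 and C6, which a methylene group bridges. The step drawn here, read from left to right, is a [2+2] cycloaddition of a ketene with an alkene to a cyclobutanone. Two new bonds link the molecules: C5-C3 forms at the bromine-bearing carbon, and C1-C6 forms at the carbonyl carbon. C5-C1 drops to a single bond, and C6-C3 drops to a single bond. The product `O=[C:1]1[C@H:5](Br)[C@H:3]2C[C@@H:6]12` is one molecule with two rings. Its four-membered ring holds C1, C5, C3 and C6, and its three-membered ring holds C3, C6 and the methylene carbon. The bromine-bearing C5 is now a stereocentre, as are C3 and C6, each with the configuration drawn. Both reaction energies are differences between the separate, relaxed molecules of the two sides, product side less reactant side; energies, geometries and harmonic frequencies alike come from B3LYP-D3(BJ)/def2-SVP, gas phase; throughout this class two molecules become one; free energies are for ideal gases at 298.15 K, each species at 1 atm. The correction of this step is +17.5 kcal/mol: its reaction energy is -58.7 kcal/mol in electronic energy and -41.2 kcal/mol in free energy. By itself the entropy term is +13.9 kcal/mol: of two molecules' translation and rotation only one molecule's is left in the product; the remaining +3.6 kcal/mol of the correction comes from zero-point energy and thermal enthalpy. Over 22,021 computed steps of every class in which two molecules become one (up to 28 non-hydrogen atoms), the median of the corrections is +18.1 kcal/mol and four in five fall between +16.1 kcal/mol and +19.7 kcal/mol; a step of an unknown class can go by this: add 18.1 kcal/mol to its electronic reaction energy, give or take 2.0 kcal/mol. The margin is too narrow for some kinds of joining, though, whose correction is only about 15 kcal/mol. Set apart as this class, 85 counted steps show a median correction of +17.1 kcal/mol, with +16.0 kcal/mol to +18.3 kcal/mol for four in five; this step lies inside that range. The class's rule gives a further step's reaction energy in free energy as its electronic reaction energy plus 17.1 kcal/mol, give or take 1.2 kcal/mol (how far that range reaches from its median); the two margins come from how far the corrections scatter; the error of the level itself is in neither. This step by the coarser rule: -40.6 kcal/mol, against -41.2 kcal/mol from the calculation, a gap of 0.6 kcal/mol, inside that rule's margin of 2.0 kcal/mol. The class's rule on this step: -58.7 kcal/mol plus 17.1 kcal/mol gives -41.6 kcal/mol, 0.4 kcal/mol from the computed -41.2 kcal/mol, inside the class's margin of 1.2 kcal/mol; of the two the class's rule lands nearer.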